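`CC[C:9](=[O:8])[CH-:2][N+:7]#[C:3]CC(=O)OC`

A: On C9 sits an ethyl group, with O8 as its carbonyl oxygen. C2, next to C9, bears one hydrogen and the formal negative charge. N7 carries the formal positive charge, and C3 carries a methylene bonded to the methyl ester group. The step as drawn is `CC[C:9](=[O:8])[CH-:2][N+:7]#[C:3]CC(=O)OC>>CC[c:9]1[o:8][c:3](CC(=O)OC)[n:7][cH:2]1`.

B: What do we call it?

A: The step drawn here, read from left to right, is a ring closure of a C-acyl nitrile ylide to an oxazole.

B: Which bonds have to change?

A: C3-O8 forms, and it is the one new bond; no drawn bond breaks. The product is a five-membered ring holding one oxygen and one nitrogen. In the reactant, C9-O8 is drawn double, C3-N7 triple and C2-C9 single.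

B: Then the open questions. How close do C3 and O8 come at the transition state, and where does that point lie between reactant and product?

A: Take the distance. The optimised structure has a C3-O8 distance of 2.41 Å at the transition state, set against a C3-O8 distance of 1.36 Å at the product end of the path.

B: To be clear on terms, by bond order is meant the Wiberg bond order in the IAO basis, by charge the IAO charge, at B3LYP-D3(BJ)/def2-SVP. Where does the new bond stand at the saddle point?

A: The calculation finds C3-O8 with a bond order of 0.20 at the transition state, and C3-O8 has covered 13% of the way to its product bond order.

B: And the three bonds drawn in the reactant?

A: The same structure has C9-O8 with a bond order of 1.62 at the transition state, C3-N7 with a bond order of 2.11 and C2-C9 with a bond order of 1.20.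

B: What happens to the charges on the two atoms that are joining?

A: For the nitrile carbon, the computed values are a charge of 0.05 e on C3 at the reactant end of the path and a charge of 0.13 e on C3 at the transition state. For the oxygen, they are a charge of -0.46 e on O8 at the reactant end of the path and a charge of -0.47 e on O8 at the transition state.

B: Where does all this place the transition state?

A: This is an early transition state.

B: How high is the barrier?

A: For the energies, unless the sentence names something else, read every energy as electronic energy at ωB97M-V/def2-TZVP on geometries from B3LYP-D3(BJ)/def2-SVP in the gas phase and every barrier as measured from the minimum at the reactant end of the path. The climb comes out as a barrier that comes to 1.6 kcal/mol in electronic energy above the minimum at the reactant end of the path at ωB97M-V/def2-TZVP//B3LYP-D3(BJ)/def2-SVP in the gas phase.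

B: And where does the step end?

A: The path closes with a -49.1 kcal/mol reaction energy in electronic energy between the minima at the two ends of the path at ωB97M-V/def2-TZVP//B3LYP-D3(BJ)/def2-SVP in the gas phase.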